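`C1OC/[C:1](=[N:6]/[CH3:4])O1`

Three atoms make up the ring in which the bonds change at the saddle point: C4, N6 and H4. That is all a shift of a hydrogen between neighbouring atoms needs. Note to self on what the drawing says. The reactant is `C1OC/[C:1](=[N:6]/[CH3:4])O1`, a ring of five atoms holding two oxygens, with C1 carrying a double bond out of the ring to N6, and N6 carrying a methyl group whose carbon is C4. The product is `C1OC[C:1]([NH:6][CH2-:4])=[O+]1`. H4 leaves the methyl carbon and lands on the nitrogen next door: C4-H4 breaks, N6-H4 forms. As drawn, C4 ends up with a negative formal charge, and the positive formal charge sits on the ring oxygen bonded to C1, which is now drawn with a double bond to that oxygen. N6-C1 drops to a single bond in the drawing. Neutral reactant, product with separated formal charges, same atoms throughout.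

The saddle point and the minima on both sides were optimised at B3LYP-D3(BJ)/def2-SVP in the gas phase; anything else below is a single point on those structures.

Questions to keep open while reading on. How high is the climb for pushing H4 across this ring of three? How much energy does the product with its separated charges cost against the reactant? And how much does each number move when the functional and basis set are swapped?

Convention for these notes: energies are given in electronic energy at B3LYP-D3(BJ)/def2-SVP in the gas phase, unless something else is named, and a barrier is counted from the minimum at the reactant end of the path.

Starting with the geometry's own level, the calculation gives a barrier of 77.7 kcal/mol in electronic energy above the minimum at the reactant end of the path at B3LYP-D3(BJ)/def2-SVP in the gas phase. For the two ends of the path it gives a reaction energy of 46.5 kcal/mol in electronic energy between the minima at the two ends of the path at B3LYP-D3(BJ)/def2-SVP in the gas phase.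

Next functional. The single points give a barrier of 81.1 kcal/mol in electronic energy above the minimum at the reactant end of the path at M06-2X/def2-TZVP//B3LYP-D3(BJ)/def2-SVP in the gas phase. Set against the starting value, going from B3LYP-D3(BJ)/def2-SVP to M06-2X/def2-TZVP//B3LYP-D3(BJ)/def2-SVP, in electronic energy in the gas phase, raises the barrier, counted from the minimum at the reactant end of the path, by 3.4 kcal/mol. The product side comes out as a reaction energy of 50.8 kcal/mol in electronic energy between the minima at the two ends of the path at M06-2X/def2-TZVP//B3LYP-D3(BJ)/def2-SVP in the gas phase.

Third functional, same treatment. Here the calculation gives a barrier of 82.1 kcal/mol in electronic energy above the minimum at the reactant end of the path at ωB97M-V/def2-TZVP//B3LYP-D3(BJ)/def2-SVP in the gas phase. For the ends of the path it gives a reaction energy of 52.2 kcal/mol in electronic energy between the minima at the two ends of the path at ωB97M-V/def2-TZVP//B3LYP-D3(BJ)/def2-SVP in the gas phase. As for the shift in the climb, going from B3LYP-D3(BJ)/def2-SVP to ωB97M-V/def2-TZVP//B3LYP-D3(BJ)/def2-SVP, in electronic energy in the gas phase, raises the barrier, counted from the minimum at the reactant end of the path, by 4.5 kcal/mol.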